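The bonds to be made and broken in `c1c([c:8](c(CNc2ccc(Cl)cc2)cc1Cl)[O-:1])Cl.[CH3:3][Br:6]>>c1(Cl)cc(cc(CNc2ccc(Cl)cc2)[c:8]1[O:1][CH3:3])Cl.[Br-:6]` are O1-C3, which forms, and C3-Br6, which breaks. The change drawn is a substitution of halide by an aryloxide.

In the reactants O1 stands on the ring carbon C8 and carries the formal negative charge, while C3 is the methyl carbon of the bromomethane, bonded to Br6. That ring also bears two chlorine atoms and a methylene group, and the methylene group is joined through a nitrogen to a second ring with one chlorine. In the products O1 holds C3 as a methoxy group, and Br6 stands alone as bromide with the negative charge.

How high is the saddle point between these two pictures, and how many numbers can stand for that one height? An energy needs a frame, and here that frame is the setting: gas-phase electronic energy, with barriers measured from the separated molecules, if nothing else is said. Energies and geometries come from the neural network potential OrbMol v2. In this frame this step has a barrier that comes to 9.0 kcal/mol in electronic energy above the isolated molecules. A single initial conformer underlies the barrier.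

Does the kind of energy alter that figure? The treatment of low modes after Grimme gives each vibration an entropy between that of a harmonic oscillator and that of a free rotor, the closer to the rotor the softer the vibration, while zero-point energy and enthalpy stay harmonic. Free energy (298 K and 1 atm, low modes after Grimme) instead of electronic energy raises the barrier measured from the isolated molecules by 11.9 kcal/mol. The step then has a barrier that comes to 20.9 kcal/mol in free energy above the isolated molecules.

From where is the barrier counted? The two partners can be taken as separate molecules, or as one bound pair with a minimum of its own. With electronic energy again, this step has a barrier that comes to 17.8 kcal/mol in electronic energy above the two partners' complex. The electronic barrier is 8.8 kcal/mol higher from the two partners' complex than from the isolated molecules. In free energy the matching figure is a barrier that comes to 18.7 kcal/mol in free energy above the complex of the two partners. The potential imitates ωB97M-V/def2-TZVPD.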